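Look at the bonds in `CCOC(=O)[C@@H:7]([CH:4]=[CH2:3])[O:8][C:1](C(F)(F)F)=[NH:2]>>CCOC(=O)/[CH:7]=[CH:4]\[CH2:3][NH:2][C:1](C(F)(F)F)=[O:8]`: N2-C3 has to form and O8-C7 has to break. As drawn, from left to right, this step is a [3,3]-sigmatropic rearrangement of an allylic imidate to an amide (the Overman type). What else changes in the drawing? C1-O8 rises to a double bond and N2-C1 drops to a single bond. Likewise, C7-C4 rises to a double bond and C4-C3 drops to a single bond. At the transition state the reacting atoms form a ring of six atoms, in a chair.

How high is the barrier of this step? You will hear several answers, all of them correct, so you need to ask two things: which kind of energy is being quoted, and from where is it counted?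

Settle the terms: what follows is electronic energy at ωB97M-V/def2-TZVP on geometries from B3LYP-D3(BJ)/def2-SVP in the gas phase, with each barrier counted from the reactant at its lowest located minimum, wherever nothing else is named. In those terms the calculation gives a barrier of 37.0 kcal/mol above the reactant at its lowest located minimum, in electronic energy at ωB97M-V/def2-TZVP//B3LYP-D3(BJ)/def2-SVP in the gas phase.

Now walk through the kinds of energy, one at a time. With zero-point energy you get a barrier of 36.3 kcal/mol above the reactant at its lowest located minimum, in electronic energy with zero-point energy at ωB97M-V/def2-TZVP//B3LYP-D3(BJ)/def2-SVP in the gas phase. What about enthalpy? There the saddle point has a barrier of 35.7 kcal/mol above the reactant at its lowest located minimum, in enthalpy at ωB97M-V/def2-TZVP//B3LYP-D3(BJ)/def2-SVP in the gas phase. Turn to free energy and you meet a barrier of 38.2 kcal/mol above the reactant at its lowest located minimum, in free energy (harmonic, 1 atm) at ωB97M-V/def2-TZVP//B3LYP-D3(BJ)/def2-SVP in the gas phase. And the low modes? Handled after Grimme, they leave you with a barrier of 37.5 kcal/mol above the reactant at its lowest located minimum, in free energy (low modes after Grimme, 1 atm) at ωB97M-V/def2-TZVP//B3LYP-D3(BJ)/def2-SVP in the gas phase.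

The standard state of a free energy for dissolved species is the fixed reference concentration to which every species is referred. Does that choice touch this step? With that reference the harmonic treatment carries a barrier of 38.2 kcal/mol above the reactant at its lowest located minimum, in free energy (harmonic, 1 M) at ωB97M-V/def2-TZVP//B3LYP-D3(BJ)/def2-SVP in the gas phase. The low-mode treatment carries a barrier of 37.5 kcal/mol above the reactant at its lowest located minimum, in free energy (low modes after Grimme, 1 M) at ωB97M-V/def2-TZVP//B3LYP-D3(BJ)/def2-SVP in the gas phase.

Now the starting point. Every barrier so far is counted from the reactant at its lowest located minimum. You have one molecule here, and the path itself begins at a minimum of its own at the reactant end. The same saddle point has a barrier of 31.5 kcal/mol above the minimum at the reactant end of the path, in electronic energy at ωB97M-V/def2-TZVP//B3LYP-D3(BJ)/def2-SVP in the gas phase.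

Where does the step lead? The path ends on a reaction energy of -30.2 kcal/mol between the minima at the two ends of the path, in electronic energy at B3LYP-D3(BJ)/def2-SVP in the gas phase. Beside it stands a reaction energy of -25.0 kcal/mol between the minima at the two ends of the path, in electronic energy at ωB97M-V/def2-TZVP//B3LYP-D3(BJ)/def2-SVP in the gas phase.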